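Looking at `F/[CH:6]=[CH:5]/[CH:4]=[CH2:8].N#Cc1cccc([CH:2]=[O:1])c1>>N#Cc1cccc([C@@H:2]2[C@H:6](F)[CH:5]=[CH:4][CH2:8][O:1]2)c1`, the forecaster reasoned that the carbonyl group of the aldehyde would be much more polarized than an alkene, and that its two ends should bond to different extents.

As drawn, from left to right, this step is a hetero-Diels-Alder reaction of a diene with a heterodienophile. Partner A is `[CH2:8]=[CH:4]/[CH:5]=[CH:6]/F`, which bears C4, C5, C6 and C8, and partner B is `N#Cc1cccc([CH:2]=[O:1])c1`, which bears O1 and C2.

What can be read off the drawing without any calculation? Two bonds have to form, C6-C2 and C8-O1, and they close a six-membered ring. C5-C4 rises to a double bond, while C6-C5, C4-C8 and C2-O1 each drop to a single bond. C6 carries the fluorine, and C2 carries the aryl ring with its cyano group.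

What could be argued from this before any number was known? The forecaster expected C6-C2 to be the short one of the two new contacts, since the electrophilic carbonyl carbon would meet a diene end fed with some electron density by its fluorine, a premise that is probably mistaken, as the fluorine's π donation enriches the far end, C8, rather than C6. It reasoned that the oxygen end would be the less willing one, and that C8-O1 should stay long. The forecaster judged the transition state central. On the height of the climb, the forecaster argued that the cyano group would lower the acceptor orbital of the carbonyl and help the pairing. It still reasoned that an uncatalysed carbonyl would be a reluctant partner, and that this reluctance should set the barrier.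

So the sceptic's questions come one at a time, and the geometry comes before any energy. How long is the carbon-carbon contact at the transition state? The optimised structure has a C6-C2 distance of 2.09 Å at the transition state. The forecast of 2.05 Å for C6-C2 turned out 0.04 Å too short, which counts as a hit.

And the contact to oxygen? For that pair of atoms the calculation has a C8-O1 distance of 1.95 Å. The forecast of 2.45 Å for C8-O1 turned out 0.50 Å too long.

A length needs a yardstick. The finished ring holds a C6-C2 distance of 1.54 Å at the product end of the path, beside a C8-O1 distance of 1.42 Å.

Lengths also need a second measure: by bond order is meant the Wiberg bond order in the IAO basis, by charge the IAO charge, at B3LYP-D3(BJ)/def2-SVP. How much bonding is present in the new contacts? The calculation assigns a bond order of 0.41 for C6-C2 at the transition state, beside a bond order of 0.42 for C8-O1. What remains of the old pattern? The same structure has a bond order of 1.40 for C2-O1, with a bond order of 1.45 for C5-C4. On average the two forming bonds stand at 43% of their change in bond order. The blind forecast that the transition state would be central holds: the transition state is central. C8-O1 and C6-C2 are about equally far along at the transition state, and the path runs in one stage.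

Does charge pass between the molecules on the way there? Partner A has given up 0.22 e of charge at the transition state, and partner B has taken up 0.22 e of charge at the transition state.

Now the energies, and a convention has to be fixed for them. What follows is electronic energy at ωB97M-V/def2-TZVP on geometries from B3LYP-D3(BJ)/def2-SVP in the gas phase, with each barrier counted from the separated molecules, wherever nothing else is named. What does the whole step deliver? The two sides differ by a -25.2 kcal/mol reaction energy at ωB97M-V/def2-TZVP//B3LYP-D3(BJ)/def2-SVP in the gas phase, in electronic energy, between the separate, relaxed molecules of the two sides.

What does it cost to reach the transition-state shape, and who pays? The electronic distortion energy of partner A at B3LYP-D3(BJ)/def2-SVP in the gas phase, 28.4 kcal/mol, is larger than that of partner B, 11.7 kcal/mol. The 28.4 kcal/mol of electronic energy to distort partner A, the 11.7 kcal/mol of electronic energy to distort partner B and the electronic interaction energy of -21.7 kcal/mol between them add up to the barrier of 18.4 kcal/mol in electronic energy above the separated molecules at B3LYP-D3(BJ)/def2-SVP in the gas phase.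

How high, then, is the barrier, and how much does the answer depend on the method? The barrier in electronic energy above the separated molecules in the gas phase, always with the saddle point and the minima on both sides as optimised at B3LYP-D3(BJ)/def2-SVP, comes to 18.4 kcal/mol at B3LYP-D3(BJ)/def2-SVP, 19.7 kcal/mol at PBE0-D3(BJ)/def2-TZVP, 22.1 kcal/mol at ωB97X-D/def2-SVP, 26.2 kcal/mol at ωB97X-D/def2-TZVP and 24.3 kcal/mol at ωB97M-V/def2-TZVP. The blind forecast of 27.0 kcal/mol for the barrier in electronic energy above the separated molecules at ωB97M-V/def2-TZVP//B3LYP-D3(BJ)/def2-SVP in the gas phase turned out 2.7 kcal/mol too high.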